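`C1CC([CH2:2]/[CH:7]=[CH:11]\[CH:9]=[CH:10]/[CH:5]=[CH2:8])C1>>C1CC(/[CH:2]=[CH:7]/[CH:11]=[CH:9]\[CH:10]=[CH:5]/[CH3:8])C1`

`FC(F)(F)O[CH2:2]/[CH:7]=[CH:11]\[CH:9]=[CH:10]/[CH:5]=[CH2:8]>>FC(F)(F)O/[CH:2]=[CH:7]/[CH:11]=[CH:9]\[CH:10]=[CH:5]/[CH3:8]`

Read from left to right, both reactions drawn here are of one class: each is a [1,7]-sigmatropic hydrogen shift.

Same in both: an open chain of seven carbons, running C2, C7, C11, C9, C10, C5, C8. It has three double bonds, C7-C11, C9-C10 and C5-C8, so C8 is a methylene end. C2 is the saturated end of the chain, carrying H2 and one substituent.

The bond changes are shared by the cyclobutyl member and the trifluoromethoxy member. The C2-H2 bond breaks and the H2-C8 bond forms. Along the chain, C2-C7, C11-C9 and C10-C5 each rise to a double bond, while C7-C11, C9-C10 and C5-C8 each drop to a single bond.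

The one group that changes is the substituent on C2, so it sits directly on the atom that gives up H2. In the cyclobutyl member it is a four-membered carbon ring. One ring carbon of that group is the atom bound to C2. In the trifluoromethoxy member an oxygen is bound to C2, and that oxygen carries a carbon with three fluorines.

Each product is again an open chain with three double bonds, now ending in a methyl group at C8, with the cyclobutyl or trifluoromethoxy group still on C2.

Either member's barrier starts from the reactant at its lowest located minimum; each structure is optimised at B3LYP-D3(BJ)/def2-SVP, and the harmonic frequencies are computed on it at the same level; the level and the medium stay the same throughout: B3LYP-D3(BJ)/def2-SVP, in the gas phase; no lower barrier is named where the two lie within 1.0 kcal/mol; for the free energies every molecule counts as an ideal gas at 1 atm and 298.15 K.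

In electronic energy the calculation gives 20.7 kcal/mol for the cyclobutyl member and 19.8 kcal/mol for the trifluoromethoxy member; with 0.9 kcal/mol between the two, the barriers are too close to call.

The barriers in free energy are 19.9 kcal/mol for the cyclobutyl member and 18.8 kcal/mol for the trifluoromethoxy member: the trifluoromethoxy member has the lower one, by 1.1 kcal/mol.

Going from electronic energy to free energy, the barrier of the cyclobutyl member moves by -0.8 kcal/mol, that of the trifluoromethoxy member by -1.0 kcal/mol; the trifluoromethoxy member's barrier less the cyclobutyl member's makes a gap of -0.9 kcal/mol before the change and of -1.1 kcal/mol after, a move of 0.2 kcal/mol.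

With 164 pairs of 66 reactions of this class counted, barriers move by 0.7 kcal/mol in the median, gaps by 0.3 kcal/mol, each taken without its sign; in eight of ten pairs the gap moves by 0.7 kcal/mol at most; 102 of the pairs have a gap that is called in electronic energy: in free energy the order is kept in 79 of these, turned round in none and too close to call in 23; the count holds this pair too.

Where a further pair of the class comes in, the gap in free energy is estimated as the gap in electronic energy, plus or minus 0.7 kcal/mol in eight cases of ten; a single barrier is another matter: its median move, 0.7 kcal/mol, is at least twice the gap's, 0.3 kcal/mol; how true the harmonic treatment is lies outside these numbers.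

Worked on this pair: a move of 0.2 kcal/mol, within the 0.7 kcal/mol that eight of ten keep; too close to call in electronic energy, the pair's order is called in free energy: the trifluoromethoxy member has the lower barrier.

How often such an estimate holds was counted on some computed cases of the class; for further cases it may hold less often.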